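In the diene `[CH2:8]=[CH:2][C:4](=[CH2:9])Br` the bromine sits on C4, an inner carbon of the four-carbon chain, while the two ends C8 and C9 are unsubstituted methylene carbons. In the aldehyde `[O:6]=[CH:7]c1cccs1` the carbonyl carbon C7 carries a thiophene ring, bound through the ring carbon next to sulfur, and one hydrogen; O6 is the carbonyl oxygen. The labelled reaction is `Br[C:4]([CH:2]=[CH2:8])=[CH2:9].c1csc([CH:7]=[O:6])c1>>Br[C:4]1=[CH:2][CH2:8][C@@H:7](c2cccs2)[O:6][CH2:9]1`. Two new bonds appear in the product `Br[C:4]1=[CH:2][CH2:8][C@@H:7](c2cccs2)[O:6][CH2:9]1`: C8-C7 forms and C9-O6 forms. C2-C4 rises to a double bond, whereas C8-C2, C4-C9 and C7-O6 each drop to a single bond. The product is a six-membered ring with one oxygen, in which the thienyl group stands on the carbon next to that oxygen and the bromine on the ring's remaining double bond. At the saddle point the reacting atoms form a ring of six atoms, and the approach located is the exo one.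

How high is the barrier of this step, and how does the number depend on the level at which it is evaluated? A convention comes before any answer: unless something else is named, an energy here is an electronic energy at B3LYP-D3(BJ)/def2-SVP in the gas phase, and a barrier is counted from the separated molecules. The saddle point and the minima were optimised at this level, and there the calculation finds a 24.0 kcal/mol barrier in electronic energy above the separated molecules at B3LYP-D3(BJ)/def2-SVP in the gas phase. The step comes with a reaction energy of -21.9 kcal/mol in electronic energy between the separate, relaxed molecules of the two sides at B3LYP-D3(BJ)/def2-SVP in the gas phase.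

The other levels are single points on those structures, taken here basis set by basis set and then method by method. The Pople-type basis yields a 23.2 kcal/mol barrier in electronic energy above the separated molecules at B3LYP-D3(BJ)/6-31G(d)//B3LYP-D3(BJ)/def2-SVP in the gas phase; set against B3LYP-D3(BJ)/def2-SVP, B3LYP-D3(BJ)/6-31G(d)//B3LYP-D3(BJ)/def2-SVP moves the barrier, counted from the separated molecules, by 0.7 kcal/mol, which counts as about the same, both in electronic energy in the gas phase. The triple-zeta basis returns a 27.8 kcal/mol barrier in electronic energy above the separated molecules at B3LYP-D3(BJ)/def2-TZVP//B3LYP-D3(BJ)/def2-SVP in the gas phase, along with a reaction energy of -15.2 kcal/mol in electronic energy between the separate, relaxed molecules of the two sides at B3LYP-D3(BJ)/def2-TZVP//B3LYP-D3(BJ)/def2-SVP in the gas phase. Set against B3LYP-D3(BJ)/def2-SVP, B3LYP-D3(BJ)/def2-TZVP//B3LYP-D3(BJ)/def2-SVP raises the barrier, counted from the separated molecules, by 3.9 kcal/mol, both in electronic energy in the gas phase. What does a change of method do with the geometry's own basis kept? Set against B3LYP-D3(BJ)/def2-SVP, ωB97X-D/def2-SVP//B3LYP-D3(BJ)/def2-SVP raises the barrier, counted from the separated molecules, by 3.5 kcal/mol, both in electronic energy in the gas phase. The reaction energy computed alongside is a reaction energy of -28.4 kcal/mol in electronic energy between the separate, relaxed molecules of the two sides at ωB97X-D/def2-SVP//B3LYP-D3(BJ)/def2-SVP in the gas phase. The remaining level changes both at once and gives a 28.9 kcal/mol barrier in electronic energy above the separated molecules at M06-2X/def2-TZVP//B3LYP-D3(BJ)/def2-SVP in the gas phase. Its companion value is a reaction energy of -24.0 kcal/mol in electronic energy between the separate, relaxed molecules of the two sides at M06-2X/def2-TZVP//B3LYP-D3(BJ)/def2-SVP in the gas phase. Set against B3LYP-D3(BJ)/def2-SVP, M06-2X/def2-TZVP//B3LYP-D3(BJ)/def2-SVP raises the barrier, counted from the separated molecules, by 5.0 kcal/mol, both in electronic energy in the gas phase.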